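The question: which bonds are made and which change their order in `C/[N:2]=[C:8](\N)[CH:9]=[C:5]=N>>[H]/N=[C:5]1\[N:2](C)[C:8](N)=[CH:9]1`, and how high is the barrier of this step? The steps of its class are taken from two public data sets and computed anew: those in which the same pattern of bonds between the same elements forms, breaks and changes in order. The bond to be made is N2-C5, between two atoms that share no bond in the reactant. Three further bonds change their order in the same step: C9-C5 drops to a single bond, C8-C9 rises to a double bond, and C8-N2 drops to a single bond. Nothing breaks and no atom leaves, so reactant and product are isomers.

The reactant is an open chain. N2 carries a methyl group and is doubly bonded to C8. C8 carries an amino group and is singly bonded to C9. C9 carries one hydrogen and is doubly bonded to C5. C5 is the central carbon of two cumulated double bonds, one to C9 and the other to a terminal nitrogen that bears one hydrogen. N2 and C5 are linked along the chain by a path of three bonds: N2 to C8, C8 to C9, and C9 to C5. The methyl group, the amino group and the terminal nitrogen take part in none of the bonds that change. At the saddle point the reacting atoms form a ring of four atoms.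

What is new in the product is a four-membered ring of N2, C8, C9 and C5, closed by N2-C5, with its one double bond between C8 and C9. N2 now has three single bonds, one of them to the methyl group. C5 bears the doubly bonded nitrogen outside the ring, C8 the amino group and C9 its hydrogen.

Barriers from the minimum at the reactant end of the path, in electronic energy, in the gas phase, on geometries optimised at B3LYP-D3(BJ)/def2-SVP. -1.5 kcal/mol: by so much this step's barrier moves from M06-2X/def2-TZVP, 24.3 kcal/mol, to ωB97M-V/def2-TZVP, 22.8 kcal/mol. Its class, 261 steps computed alike, has a median of -1.6 kcal/mol for that change, with eight of ten from -2.2 kcal/mol to -1.2 kcal/mol: this step lies inside that span. What to allow for on a next step of this class computed alike: 0.6 kcal/mol around the barrier at M06-2X/def2-TZVP with the class's median added, as in eight of ten or more of these steps. On this step itself 24.3 kcal/mol with the median added gives 22.7 kcal/mol, 0.1 kcal/mol from the 22.8 kcal/mol at ωB97M-V/def2-TZVP: within that allowance; taken as it is, the barrier at M06-2X/def2-TZVP misses that at ωB97M-V/def2-TZVP by 1.5 kcal/mol; this step is one of the 261 steps counted.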